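Question: what do the two sides of the step `COC(=O)[C:5]1=[C:4](C=O)[N:10](C)[C:9](=[O:1])[C:3]1=[O:2]>>COC(=O)[C:5](/[C:4](C=O)=[N:10]/C)=[C:3]=[O:2].[C-:9]#[O+:1]` hold, and which bonds between its labelled atoms change?

As drawn, C4 bears a formyl group, C5 a methyl ester group and N10 a methyl group. The step drawn here, read from left to right, is a loss of carbon monoxide from a pyrrole-2,3-dione to an imidoylketene.

The reactant `COC(=O)[C:5]1=[C:4](C=O)[N:10](C)[C:9](=[O:1])[C:3]1=[O:2]` is a five-membered ring with one nitrogen atom and two neighbouring carbonyl groups. N10 is an amide nitrogen, bonded to the carbonyl carbon C9, which carries O1. C9 is bonded in turn to C3, the carbonyl carbon that carries O2.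

The product side holds two molecules. One is the open-chain imidoylketene `C/[N:10]=[C:4](\C=O)[C:5](=[C:3]=[O:2])C(=O)OC`, whose ketene unit runs through C5, C3 and O2 and whose imine nitrogen is N10. The other is carbon monoxide `[C-:9]#[O+:1]`, made up of C9 and O1, with a formal negative charge on carbon and a formal positive charge on oxygen.

Two bonds break: N10-C9 and C9-C3. No bond forms between atoms that are apart in the reactant. Among the bonds present on both sides, N10-C4 rises to a double bond, C3-C5 rises to a double bond, C5-C4 drops to a single bond, and C9-O1 rises to a triple bond.

The geometries, the harmonic frequencies and the energies all come from one level, B3LYP-D3(BJ)/def2-SVP in the gas phase; throughout this class one molecule becomes two; the two reaction energies told here are taken between the separate, relaxed molecules of the two sides, as the product side's energy less the reactant side's; free energies are for ideal gases at 298.15 K, each species at 1 atm. This step has an electronic reaction energy of 39.9 kcal/mol; in free energy it stands at 23.3 kcal/mol: a correction of -16.6 kcal/mol. One molecule ends as two, so vibration has turned into free motion: the entropy term alone comes to -13.3 kcal/mol; beside the entropy term stands -3.3 kcal/mol of zero-point energy and thermal enthalpy. Taking every class together, over 8,144 computed steps in which one molecule becomes two, none larger than 24 non-hydrogen atoms, the corrections have their median at -15.1 kcal/mol; -17.1 kcal/mol to -13.3 kcal/mol holds four in five; for a step whose class is not counted, that gives: electronic reaction energy less 15.1 kcal/mol, margin 2.0 kcal/mol. The margin is too narrow for some kinds of splitting, though, which take off about 18 kcal/mol. In this class by itself 226 steps are counted: a median correction of -16.5 kcal/mol, with four in five from -17.0 kcal/mol to -15.8 kcal/mol; the step told here stands inside that range. On a further step of the class the estimate of the reaction energy in free energy is its electronic reaction energy less 16.5 kcal/mol, give or take 0.7 kcal/mol (how far that range reaches from its median); neither margin says how accurate a reaction energy is at this level: each measures the spread of the correction. For this step the count of molecules alone leads to 24.8 kcal/mol, the calculation to 23.3 kcal/mol: a gap of 1.5 kcal/mol, inside the count's margin of 2.0 kcal/mol. The class's rule yields 39.9 kcal/mol less 16.5 kcal/mol, that is 23.4 kcal/mol, and leaves 0.1 kcal/mol to the computed 23.3 kcal/mol: inside the class's margin of 0.7 kcal/mol; on this step the class's rule is the closer of the two. B3LYP-D3(BJ)/def2-SVP puts this step's electronic reaction energy too high: on the same geometries ωB97M-V/def2-TZVP gives +28.0 kcal/mol.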